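A: The forecaster looked at `c1cc(ccc1)-c1cc(c[n:6]c1)-n1nnc(-c2ccc(cc2)C(=O)O)c1.C[CH2:7][Br:2]>>c1[n+:6](cc(-c2ccccc2)cc1-n1cc(-c2ccc(cc2)C(O)=O)nn1)[CH2:7]C.[Br-:2]` and thought first of the lone pair on N6. As drawn, the step is a halide displacement at carbon by the ring nitrogen of a pyridine-type ring.

B: What did it picture at C7?

A: The forecaster reasoned that N6 would attack C7 from the rear and expel bromide in one concerted act. It argued that two neutral partners would become an ion pair, and that bromide would have to be pulled away before mutual attraction alone could stabilise the charges. The transition state should therefore be late.

B: What about the groups on the reactants?

A: The methyl group on C7 should add some hindrance at the rear and raise the barrier. The forecaster judged that the triazole ring meta to N6 would pull electron density inductively and weaken the nitrogen as a nucleophile. The carboxyaryl end should add a little more pull. The large conjugated framework should spread the growing positive charge. The forecaster concluded that these effects would largely cancel, leaving a value near that of a simple pyridine with a primary bromide.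

B: And the free energy?

A: The forecaster expected the correction to add a little to the electronic barrier, because soft modes would be lost at the tighter transition state.

B: What of the two bonds at the saddle point?

A: A late transition state should leave C7-Br2 strongly stretched. The forecaster expected N6-C7 to be close to bonded, though clearly longer than in the product.

B: What does the calculation say?

A: The neural network potential OrbMol v2 gave both energies and geometries. Gas-phase free energy (298 K and 1 atm, low modes after Grimme) is meant, measured from the two partners' complex, if nothing else is said. Bond orders (Wiberg) and charges stem from GFN2-xTB.

B: Take the bond that breaks.

A: The calculation places C7-Br2 at 1.95 Å in the path's first minimum and C7-Br2 at 2.55 Å in the transition structure. The forecast of 2.52 Å for C7-Br2 is 0.03 Å shorter than the calculated value.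

B: And the bond that forms?

A: The saddle point shows N6-C7 at 1.91 Å at the transition state. The forecast of 2.00 Å for N6-C7 is 0.09 Å longer than the calculated value. The product side shows N6-C7 at 1.49 Å at the product end of the path.

B: How far has each bond changed at the transition state?

A: The optimised structure shows N6-C7 with a bond order of 0.39 in the transition structure and C7-Br2 with a bond order of 0.48. Its geometry holds an angle N6-C7-Br2 of 164° in the transition state.

B: How high is the climb?

A: The computation finds a barrier of 36.2 kcal/mol. The blind guess of 30.0 kcal/mol for the barrier lies 6.2 kcal/mol under the calculated value. The path started from a single starting conformer. The potential aims to copy ωB97M-V with def2-TZVPD.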